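Bonds first, and here is the step: `[Au+:6]<-1(<-[C:3](C)#[C:2]1c1cccc(-c2[nH]c(c(C(=O)O)c[n:7]2)=O)c1[NH2:5])<-[P:1](c1c(cccc1)-c1c(cccc1OC)OC)(C1CCCCC1)C1CCCCC1>>[Au:6](<-[P:1](c1ccccc1-c1c(OC)cccc1OC)(C1CCCCC1)C1CCCCC1)[C:2]1c2c(c(ccc2)-c2[n:7]cc(c(=O)[nH]2)C(=O)O)[NH2+:5][C:3]=1C`. As the drawing has it, C3-N5 forms, and Au6-C3 breaks. The step is the attack of an ortho heteroatom on an aryl alkyne bound to gold. Arrows mark ligand atoms that lend electrons to the metal, and arrows from neighbouring carbons stand together for one side-on hold. Reading the metal that way, Au6 carries P1 and the alkyne unit C2 and C3 side-on. At the start Au6 holds a dimethoxybiphenylyl dicyclohexylphosphine. On the alkyne, C2 bears the aryl ring and C3 bears a methyl group. The ring carbon next to the one on C2 holds the amine N5, which carries H5, and the next ring carbon along holds the pyrimidinone with its carboxylic acid group. N7 is a ring nitrogen of that pyrimidinone. Joining N5 to C3 closes a five-membered ring. The source of geometries and energies is OrbMol v2, which is a neural network potential. The whole holds a single positive charge overall, and no counterion was included.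

The forecaster had the drawing, the kind of step, the method and a note on the starting form, and no number. The forecaster reasoned that the electron-rich phosphine, with its dimethoxyaryl ring shielding the metal, held the cationic gold firmly while the alkyne slipped from side-on toward a single bond at C2, and that this slippage stretched the gold contact to C3 and left C3 open to attack opposite the metal. It judged N5 only a middling nucleophile, its lone pair partly shared with the arene, and it judged the five-membered closure awkward, with the nitrogen reaching the far alkyne carbon and the alkyne bending strongly. The methyl on C3 seemed to add slight hindrance while helping to carry positive charge. N7 of the neighbouring pyrimidinone was taken to accept a hydrogen bond from the amine, orienting it, enriching N5 a little and gripping harder as N5 turned cationic. With the charge simply moving from the metal fragment to nitrogen, the gas phase imposed no separation penalty, and a modest barrier seemed likely. The product gained a carbon-nitrogen bond and a strong gold-carbon bond but stayed a strained, nonaromatic ammonium ring until it lost a proton, and with N7 offsetting part of that cost the forecaster settled on a fair release of energy. The saddle was placed fairly early to central.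

Now the calculation, geometry first. C3-N5 passes from 2.25 Å in the transition state to 1.51 Å in the second minimum. For C3-N5 at the transition state the guess came to 2.00 Å, 0.25 Å too short. Au6-C3 measures 2.76 Å in the transition structure, against 2.30 Å in the first minimum and 3.07 Å in the second minimum. The guess for Au6-C3 at the saddle, 2.62 Å, lay 0.14 Å too short. Next come the other atoms around the metal. At the transition state Au6-C2 reads 2.11 Å; it is 2.29 Å in the first minimum and 2.06 Å in the second minimum. C2-C3 runs from 1.22 Å through 1.26 Å in the transition state to 1.33 Å. In the first minimum the angle Au6-C2-C3 is 75°, at the transition state 107°, in the second minimum 128°. At the saddle point the angle P1-Au6-C2 is 176°, in the second minimum 178°. Au6-P1 is 2.31 Å in the first minimum, 2.30 Å at the saddle and 2.32 Å in the second minimum. The distance H5···N7 is 2.0 Å in the first minimum, 2.0 Å at the saddle and 2.2 Å in the second minimum. By that distance, the guess that N7 would grip harder as N5 turned cationic did not hold.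

Then the energies. OrbMol v2 aims to copy ωB97M-V/def2-TZVPD, and a small network taught at that level on like steps corrected its electronic energies. The electronic energies hold no zero-point energy. Barriers are counted from the starting form, in gas-phase electronic energy. The step costs a 16.9 kcal/mol barrier. A single starting conformer underlies the barrier. The guess for the barrier, 13.0 kcal/mol, was 3.9 kcal/mol too low. The end lies 5.0 kcal/mol below the start, which leaves 21.9 kcal/mol for the reverse step. The forecast of -11.0 kcal/mol for end minus start ended up 6.0 kcal/mol too low.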